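Let us start with what the drawing tells us. The diene `Br[c:5]1[cH:1][cH:7][cH:8]o1` is a five-membered ring with one oxygen; the bromine sits on C5, next to that oxygen, while C8 on the other side of the oxygen bears only a hydrogen. C1 and C7 are the two inner carbons. The partner `[CH2:4]=[CH:2]C(=O)NC` has a terminal methylene, C4, and a carbon C2 that bears the N-methyl amide group.

We write the whole step as `Br[c:5]1o[cH:8][cH:7][cH:1]1.CNC(=O)[CH:2]=[CH2:4]>>CNC(=O)[C@@H:2]1[C@@H:8]2O[C@@:5](Br)([CH:1]=[CH:7]2)[CH2:4]1`. Two bonds form: C5-C4 is a new bond, and C8-C2 is a new bond. C1-C7 rises to a double bond. C5-C1 drops to a single bond, C7-C8 drops to a single bond, and C4-C2 drops to a single bond. The methylene end is thus joined to the carbon with the bromine, and the amide-bearing carbon to C8. At the saddle point the reacting atoms form a ring of six atoms, and the shape is exo, with the amide carbonyl group s-cis to the reacting C4-C2 double bond. The product `CNC(=O)[C@H:2]1[CH2:4][C@:5]2(Br)[CH:1]=[CH:7][C@H:8]1O2` keeps the oxygen as a bridge between C5 and C8.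

The saddle point and the minima on both sides are optimised at B3LYP-D3(BJ)/def2-SVP; every other level is a single point on those structures. How high is the barrier at the geometry's own level? What does each other level make of it? How far does each differ from the geometry's own?

Before any energy goes on the board, our convention: what follows is electronic energy at B3LYP-D3(BJ)/def2-SVP in the gas phase wherever nothing else is named, with each barrier counted from the separated molecules.

Now the barriers: with the saddle point and the minima on both sides kept as optimised at B3LYP-D3(BJ)/def2-SVP, the barrier in electronic energy above the separated molecules in the gas phase comes to 16.4 kcal/mol at B3LYP-D3(BJ)/def2-SVP, 24.4 kcal/mol at B3LYP/6-31G(d), 20.1 kcal/mol at B3LYP-D3(BJ)/def2-TZVP and 16.4 kcal/mol at M06-2X/6-31G(d).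

We turn to the reaction energies. For the geometry's own level we write a reaction energy of -12.3 kcal/mol in electronic energy between the separate, relaxed molecules of the two sides at B3LYP-D3(BJ)/def2-SVP in the gas phase. Next on the board is a reaction energy of -6.3 kcal/mol in electronic energy between the separate, relaxed molecules of the two sides at B3LYP/6-31G(d)//B3LYP-D3(BJ)/def2-SVP in the gas phase. Then comes a reaction energy of -7.7 kcal/mol in electronic energy between the separate, relaxed molecules of the two sides at B3LYP-D3(BJ)/def2-TZVP//B3LYP-D3(BJ)/def2-SVP in the gas phase. The fourth entry is a reaction energy of -18.7 kcal/mol in electronic energy between the separate, relaxed molecules of the two sides at M06-2X/6-31G(d)//B3LYP-D3(BJ)/def2-SVP in the gas phase.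

Now the shifts, in the same order. In electronic energy in the gas phase, the change from B3LYP-D3(BJ)/def2-SVP to B3LYP/6-31G(d)//B3LYP-D3(BJ)/def2-SVP raises the barrier, counted from the separated molecules, by 7.9 kcal/mol. In electronic energy in the gas phase, the change from B3LYP-D3(BJ)/def2-SVP to B3LYP-D3(BJ)/def2-TZVP//B3LYP-D3(BJ)/def2-SVP raises the barrier, counted from the separated molecules, by 3.7 kcal/mol. In electronic energy in the gas phase, the change from B3LYP-D3(BJ)/def2-SVP to M06-2X/6-31G(d)//B3LYP-D3(BJ)/def2-SVP moves the barrier, counted from the separated molecules, by 0.0 kcal/mol, which counts as about the same. Outside that comparison, ωB97M-V/def2-TZVP, which benchmarks usually find more accurate, gives this step a barrier of 19.7 kcal/mol and a reaction energy of -16.8 kcal/mol on the same geometries.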